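The question is how high the barrier of the step `COc1nc2ccccc2cc1C[N@@H+:4](Cc1ccncc1)[C@:7](Oc1ccccc1)(OC(C)(C)C)[O-:2].c1[nH:3][c:10](ccc1)=[O:11]>>c1c(c(nc2c1cccc2)OC)C[N:4](Cc1ccncc1)[C@:7](Oc1ccccc1)(OC(C)(C)C)[OH:2].c1[n:3][c:10](ccc1)[OH:11]` lies, and how long the bonds to H4 are at its transition state.

The forecaster could see the structures on both sides and which bonds change; it could see no number of the calculation. As drawn, the step is a proton relay by way of 2-pyridone that turns a zwitterionic tetrahedral adduct into the neutral one. In the substrate N4 carries H4 and a formal positive charge, and O2 on C7 carries a formal negative charge. C7 also bears a phenoxy group and a tert-butoxy group. In the pyridone N3 carries H3, and C10 carries O11 as a carbonyl oxygen. In the products O2 carries the former H3 and O11 carries the former H4. O2-H3 and H4-O11 form, while N4-H4 and N3-H3 break.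

The forecaster reasoned that a charge pair should be poorly stabilised in the gas phase. It expected the alkoxide on C7 to be a strong base and the ammonium at N4 to be unusually acidic. The forecaster argued that neutralising this pair should be strongly downhill despite the cost of the tautomer change in the pyridone. It expected two short contacts to hold the partners tightly, with little reorganisation of the heavy atoms. It expected the cost to come from compressing those contacts and briefly disrupting the pyridone. The forecaster concluded that the barrier should be low. The forecaster pictured H3 moving towards O2 ahead of H4. It reasoned that this would leave O11 partly anionic and more basic towards H4. It expected H4 at the transition state to sit somewhat closer to N4 than to O11, with N4-H4 stretched beyond its normal length.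

The origin of structures and energies is a neural network potential, OrbMol v2. Gas-phase electronic energy is meant, counted from the minimum on the reactant side; in that minimum the molecules form a single complex.

The step comes with a barrier that comes to 8.3 kcal/mol; the blind forecast of 4.0 kcal/mol for the barrier lay 4.3 kcal/mol too low. The start is one located arrangement of the partners, in one conformer, which need not be the lowest.

The proton H3 comes next. On the pyridone side, the calculation returns N3-H3 at 1.04 Å at the reactant end of the path and an N3-H3 distance of 1.51 Å at the saddle. At O2 the optimised structures hold an O2-H3 distance of 1.06 Å at the saddle point and an O2-H3 distance of 1.00 Å at the product end.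

GFN2-xTB gave the bond orders, of Wiberg's kind. For H3 the saddle point carries a bond order of 0.21 for N3-H3 at the saddle and a bond order of 0.65 for O2-H3. The heavy atoms take part too, with a bond order of 1.08 for C7-O2, a bond order of 0.84 for N4-C7 and a bond order of 1.32 for O11-C10. For H4 the same structure carries a bond order of 0.56 for N4-H4 and a bond order of 0.33 for H4-O11.

The lengths asked for remain. At N4 the optimised structures hold an N4-H4 distance of 1.04 Å at the path's start and an N4-H4 distance of 1.19 Å at the transition state. The guess of 1.22 Å for N4-H4 came out 0.03 Å too long. At O11 the calculation places an H4-O11 distance of 0.99 Å at the end of the path and an H4-O11 distance of 1.33 Å at the saddle. The guess of 1.35 Å for H4-O11 lay 0.02 Å too long. The potential was fitted to ωB97M-V/def2-TZVPD. A correction fitted to DFT on similar steps lowered the energy of the saddle point by three tenths of a kcal/mol. The electronic energies include no zero-point energy, while a hydrogen moves in this step.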